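`c1cc([C:6](c2ccoc2)=[O+:3][O-:4])co1.C[OH:5]>>C[O:5][C:6](c1ccoc1)(c1ccoc1)[O:3][OH:4]` and `c1cc([C:6](c2ccoc2)=[O+:3][O-:4])co1.[OH2:5]>>c1cc([C:6](c2ccoc2)([O:3][OH:4])[OH:5])co1`.

One class holds both reactions shown: taken from left to right as drawn, either one is an addition of the O-H bond of a single water or alcohol molecule across a carbonyl oxide, computed in the gas phase.

The single change between the two structures is the group on O5: a methyl group in the methyl member, and a hydrogen atom in the hydrogen member. The left-hand side of each reaction holds two separate molecules. One of them is common to both members, a neutral molecule with formal charges on two atoms: C6 carries two furan rings and a double bond to O3, O3 bears a positive formal charge, and its single bond leads to O4, which bears a negative formal charge. The second molecule is methanol in the methyl member and water in the hydrogen member; in each, O5 is bonded to the named hydrogen H5 and to the changed group. The right-hand side of each reaction holds one molecule without formal charges. Two bonds are new there, C6-O5 and O4-H5. The O5-H5 bond is gone, and C6-O3 drops to a single bond. The changed group sits directly on O5, an atom whose bonds change, on both sides of each reaction. On the left-hand side its neighbour on O5 is H5; on the right-hand side that neighbour is C6, which makes the group one atom removed from C6.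

What is compared throughout is the electronic reaction energy at B3LYP-D3(BJ)/def2-SVP; for both members the reaction energy is taken between the separate, relaxed molecules of the two sides, right-hand side less left-hand side; the structures of reactants and products were optimised once, in the gas phase, and both media use them; two reaction energies within 1.0 kcal/mol of each other are too close to call; otherwise the more negative one is named as the lower.

For the reaction energy in the gas phase the calculation returns -34.1 kcal/mol for the methyl member and -32.9 kcal/mol for the hydrogen member: the methyl member is lower in reaction energy by 1.2 kcal/mol.

The methyl member has a reaction energy of -28.9 kcal/mol in a conductor-like polarizable continuum model of acetonitrile, the hydrogen member one of -27.4 kcal/mol: a difference of 1.5 kcal/mol, and the methyl member lies lower.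

Run the hydrogen member's reaction forwards and the methyl member's backwards, on paper: the energy of that exchange is the hydrogen member's reaction energy less the methyl member's.

The methyl member's reaction energy shifts by +5.2 kcal/mol between the gas phase and the conductor-like model of acetonitrile; the hydrogen member's shifts by +5.5 kcal/mol; that takes the difference from +1.2 kcal/mol to +1.5 kcal/mol: a change of 0.3 kcal/mol.

The count for this class covers 156 pairs built from 119 reactions: the median sizes are 6.6 kcal/mol for the shift of a reaction energy and 0.6 kcal/mol for the change of a difference; in eight pairs out of ten the change stays at 1.5 kcal/mol or less; of 99 pairs with a lower member in the gas phase, that member is still the lower in the conductor-like model of acetonitrile in 91, the other one in none, and the call is too close in 8; this pair was itself counted for the class.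

Looking ahead to the next pair of this class, take the difference in the conductor-like model of acetonitrile to be its value in the gas phase: within 1.5 kcal/mol of that value eight times out of ten; the lower member stays the lower in 91 of 99 pairs that can be ranked; one reaction energy alone shifts by 6.6 kcal/mol in the median, at least double the 0.6 kcal/mol of a difference; whether the continuum model is right in itself, these counts do not say.

This pair's own difference changes by 0.3 kcal/mol between the two settings, within the rule's 1.5 kcal/mol; the ranking is the same both times: the methyl member lies lower in the gas phase and in the conductor-like model of acetonitrile.

How often such an estimate holds was counted on some computed cases of the class; for further cases it may hold less often.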